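Given `O(C)c1c(c(C)c(c(c1)C)Cl)C(/C=C/c1cc([c:1](cc1)[O-:7])OC)=O.[CH3:2][Br:5]>>c1c(cc(OC)[c:1](c1)[O:7][CH3:2])/C=C/C(c1c(c(Cl)c(cc1OC)C)C)=O.[Br-:5]`, the forecaster pictured O7 coming in on the methyl carbon C2 from the far side of Br5. As drawn, O7 carries the negative charge and sits on ring carbon C1, with a methoxy group on the neighbouring ring carbon. C2 is the carbon of the bromomethane. O7-C2 forms and C2-Br5 breaks, and bromine leaves as bromide.

In kind, the step is a displacement of halide from an alkyl halide by an aryloxide.

The forecaster reasoned that this oxygen would be a much weaker nucleophile than a simple alkoxide. It argued that the charge on O7 should spread into the ring and on through the vinyl link into the carbonyl group. Pulling that charge back onto the oxygen during the attack was expected to cost energy. The forecaster argued that the methoxy group beside O7 would add lone-pair repulsion. The forecaster concluded that the barrier should be higher than for a localised alkoxide.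

The forecaster reasoned that the reaction should release energy, because a strong ether bond would form and bromide would leave as a stable anion. It thought the spread of charge in the reactant would keep that gain moderate. The forecaster inferred that the new oxygen-carbon bond should be long at the saddle point, given an early approach by a weak nucleophile. The forecaster expected the carbon-bromine bond to be clearly stretched there.

Both geometries and energies were obtained with OrbMol v2, a neural network potential.

Energies are gas-phase electronic energy, counted from the complex of the two partners, if nothing else is said.

How high is the step? The computation shows a 14.2 kcal/mol barrier. The blind guess of 14.0 kcal/mol for the barrier lay 0.2 kcal/mol too low. A single initial conformer lies behind the barrier.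

Around C2 the computed structure shows O7-C2-Br5 at 177° at the saddle. GFN2-xTB provided charges and Wiberg bond orders. The bonds that form and break carry a bond order of 0.34 for O7-C2 in the transition structure and a bond order of 0.57 for C2-Br5. Beside them, the link from the ring to the oxygen has a bond order of 1.39 for C1-O7.

Now the lengths. For the new bond the computed pair is O7-C2 measuring 1.43 Å at the product end and O7-C2 measuring 2.00 Å at the saddle. The forecast of 2.02 Å for O7-C2 came out 0.02 Å too long. For the breaking bond the pair is C2-Br5 measuring 1.96 Å at the reactant end of the path and C2-Br5 measuring 2.37 Å in the transition structure. The guess of 2.30 Å for C2-Br5 came out 0.07 Å too short. The potential was built to copy ωB97M-V with def2-TZVPD.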